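Question: which bonds change in the reaction `O=[N+]([O-])c1cccc([C:5]([CH:10]=[C:2]=[O:8])=[O:7])c1.C[CH:6]=[O:4]>>C[C@H:6]1[O:7][C:5](c2cccc([N+](=O)[O-])c2)=[CH:10][C:2](=[O:8])[O:4]1`, and where does its barrier stand among the steps of its class?

Two bonds have to be made, O7-C6 and C2-O4, and the drawn structures show none that breaks; the remaining changes are changes of bond order along the atoms C5, C10, C2 and C6. The step drawn here, read from left to right, is a [4+2] cycloaddition of an alpha-oxoketene with a carbonyl compound to a 1,3-dioxin-4-one.

The alpha-oxoketene has the chain O7, C5, C10, C2, O8. C5 carries O7 as a ketone oxygen and is joined to a nitrophenyl ring, whose nitro group stands meta to C5. C10 bears one hydrogen and lies between C5 and the ketene carbon C2, which is doubly bonded both to C10 and to O8. The partner is acetaldehyde: C6 bears a methyl group and one hydrogen and is doubly bonded to O4.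

O7 and C2 are the atoms of the alpha-oxoketene that take on new bonds: O7 bonds to the aldehyde carbon C6, and C2 bonds to the aldehyde oxygen O4. C6-O4 drops to a single bond, O7-C5 drops to a single bond, C10-C2 drops to a single bond, and C5-C10 rises to a double bond. O8 is doubly bonded to C2 on both sides as drawn.

New in the product is a six-membered ring of C6, O7, C5, C10, C2 and O4, in which C6 bears two ring oxygens beside its methyl group and its hydrogen, with a defined configuration as drawn.

Barriers from the complex of the two partners, in electronic energy, in the gas phase, on geometries optimised at B3LYP-D3(BJ)/def2-SVP. A complex of the two molecules lies 6.8 kcal/mol below them at B3LYP-D3(BJ)/def2-SVP, and the saddle point 2.5 kcal/mol below them: counted from the separated molecules the barrier would be negative, so the barriers here count from the complex. The depth of the complex is no sharp number here: in a double-zeta basis close partners borrow each other's basis functions, and that lowers both the complex and the transition state by a few kcal/mol against the separated molecules. At B3LYP-D3(BJ)/def2-SVP this step's barrier is 4.3 kcal/mol, at ωB97M-V/def2-TZVP 7.5 kcal/mol: a move by +3.2 kcal/mol. Over 248 steps of the class, computed alike, that change has a median of +3.2 kcal/mol; its middle eight tenths run from +2.1 kcal/mol to +3.8 kcal/mol: this step lies inside that span. A next step of this class computed alike: its barrier at B3LYP-D3(BJ)/def2-SVP plus the class's median, give or take 1.1 kcal/mol, is what to expect at ωB97M-V/def2-TZVP: it held in eight of ten or more of these steps. For this step the sum is 7.5 kcal/mol and the barrier at ωB97M-V/def2-TZVP 7.5 kcal/mol: 0.0 kcal/mol apart, within the allowance; with nothing added the two barriers lie 3.2 kcal/mol apart; this step is itself among the 248 steps counted.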